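Which bonds change in the step `CC(=O)[N:2]=[S@@:4](C(C)(C)C)[CH2:9][CH:5]=[CH2:1]>>CC(=O)[N:2]([CH2:1][CH:5]=[CH2:9])[S:4]C(C)(C)C`, and what stands at the reacting atoms on each side?

C1-N2 has to be made and C9-S4 has to be broken. The step drawn here, read from left to right, is a [2,3] rearrangement of an allyl sulfilimine to an N-allyl sulfenamide.

In the reactant, S4 has three neighbours: N2, C9 and the tert-butyl group. N2 is drawn with a double bond to S4, and its other partner is the carbonyl carbon of an acetyl group. The allyl unit runs from S4 through C9 and C5 to C1. C1 is its terminal methylene, and the carbon-carbon double bond is drawn between C1 and C5. S4 is drawn with a stereo mark in the reactant, and the product shows none at that atom.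

In the product, N2 has three neighbours: the acetyl carbon, S4 and C1. S4 has two, N2 and the tert-butyl group, and the sulfur-nitrogen bond is drawn single. The allyl unit now hangs from nitrogen through C1, and C9 is its terminal methylene. C5-C9 rises to a double bond. C1-C5 drops to a single bond.

By reaction energy is meant the difference between the reactant and the product, each at its lowest located minimum; the comparison is of electronic energies in the gas phase; the two levels differ in how the energy is computed, not in the structures: the geometries are those of B3LYP-D3(BJ)/def2-SVP. From M06-2X/def2-TZVP to ωB97M-V/def2-TZVP this step's reaction energy goes from -23.1 kcal/mol to -21.7 kcal/mol: a shift of +1.4 kcal/mol. In this class, with 70 steps counted, shifts run from +0.4 kcal/mol to +1.8 kcal/mol in eight cases of ten, with a median of +1.2 kcal/mol; this step is among those counted and lies inside that span. Given a further step of the class, the reaction energy at ωB97M-V/def2-TZVP is estimated as the one at M06-2X/def2-TZVP plus 1.2 kcal/mol, give or take 0.8 kcal/mol, as far as that span reaches from the median; the margin is on the shift between the two levels alone, not on how accurate either level is; 0.8 kcal/mol of margin on a median of 1.2 kcal/mol is more than half: what carries to a further step is the direction of the shift more than its size. For this step the rule yields -23.1 kcal/mol plus 1.2 kcal/mol, that is -21.9 kcal/mol; the value computed at ωB97M-V/def2-TZVP is -21.7 kcal/mol; the two values lie 0.2 kcal/mol apart, inside the margin; if the 1.2 kcal/mol is left out, the gap comes to 1.4 kcal/mol.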